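I begin with the bonds to make and break in `Cl[c:5]1o[cH:1][cH:9][cH:7]1.Clc1ccccc1[CH:4]=[O:8]>>Clc1ccccc1[C@H:4]1[C@H:1]2O[C@:5](Cl)([CH:7]=[CH:9]2)[O:8]1`. Two bonds form: C1-C4 and C5-O8. C4-O8 drops to a single bond. That bond is the carbonyl of the aldehyde `[O:8]=[CH:4]c1ccccc1Cl`. In the five-membered ring of `Cl[c:5]1[cH:7][cH:9][cH:1]o1`, C1-C9 drops to a single bond, and C7-C5 drops to a single bond as well. C9-C7 rises to a double bond. C5 keeps its chlorine and gains O8. As drawn, from left to right, this step is a hetero-Diels-Alder reaction of a diene with a heterodienophile.

The geometry comes first. I work with the saddle point and the minima on both sides as optimised at B3LYP-D3(BJ)/def2-SVP in the gas phase. Each of the other levels is a single point on those geometries. At the saddle point the reacting atoms form a ring of six atoms, exo in shape.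

What stands open? How high is the barrier at each level? What is the reaction energy at each? How far does each number lie from the value at the geometry's own level? For all of this, energies are given in electronic energy at B3LYP-D3(BJ)/def2-SVP in the gas phase and a barrier is counted from the separated molecules, unless something else is named.

I start from the geometry's own level, which has a 20.9 kcal/mol barrier above the separated molecules, in electronic energy at B3LYP-D3(BJ)/def2-SVP in the gas phase. Next I stay on the same basis set. The first single point there comes to a 29.2 kcal/mol barrier above the separated molecules, in electronic energy at B3LYP/def2-SVP//B3LYP-D3(BJ)/def2-SVP in the gas phase. A second functional on that basis set yields a 16.8 kcal/mol barrier above the separated molecules, in electronic energy at PBE0-D3(BJ)/def2-SVP//B3LYP-D3(BJ)/def2-SVP in the gas phase. Now I leave that basis set. A single point on a different one brings a 20.1 kcal/mol barrier above the separated molecules, in electronic energy at M06-2X/6-31G(d)//B3LYP-D3(BJ)/def2-SVP in the gas phase. The last level, with a basis set of its own, delivers a 23.4 kcal/mol barrier above the separated molecules, in electronic energy at ωB97X-D/6-311+G(d,p)//B3LYP-D3(BJ)/def2-SVP in the gas phase.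

Now the other end of the path, in the same order of levels. The geometry's own level has a 4.3 kcal/mol reaction energy between the separate, relaxed molecules of the two sides, in electronic energy at B3LYP-D3(BJ)/def2-SVP in the gas phase. The first single point has a 12.5 kcal/mol reaction energy between the separate, relaxed molecules of the two sides, in electronic energy at B3LYP/def2-SVP//B3LYP-D3(BJ)/def2-SVP in the gas phase. The second functional on that basis set comes to a -3.5 kcal/mol reaction energy between the separate, relaxed molecules of the two sides, in electronic energy at PBE0-D3(BJ)/def2-SVP//B3LYP-D3(BJ)/def2-SVP in the gas phase. The different basis set brings a -3.4 kcal/mol reaction energy between the separate, relaxed molecules of the two sides, in electronic energy at M06-2X/6-31G(d)//B3LYP-D3(BJ)/def2-SVP in the gas phase. The last level delivers a 1.5 kcal/mol reaction energy between the separate, relaxed molecules of the two sides, in electronic energy at ωB97X-D/6-311+G(d,p)//B3LYP-D3(BJ)/def2-SVP in the gas phase.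

I still owe the distance of each barrier from the geometry's own level, and I keep the same order. For the first single point, in electronic energy in the gas phase, the change from B3LYP-D3(BJ)/def2-SVP to B3LYP/def2-SVP//B3LYP-D3(BJ)/def2-SVP raises the barrier, counted from the separated molecules, by 8.3 kcal/mol. For the second functional on that basis set, in electronic energy in the gas phase, the change from B3LYP-D3(BJ)/def2-SVP to PBE0-D3(BJ)/def2-SVP//B3LYP-D3(BJ)/def2-SVP lowers the barrier, counted from the separated molecules, by 4.1 kcal/mol. For the single point on the different basis set, in electronic energy in the gas phase, the change from B3LYP-D3(BJ)/def2-SVP to M06-2X/6-31G(d)//B3LYP-D3(BJ)/def2-SVP moves the barrier, counted from the separated molecules, by 0.8 kcal/mol: the two values count as about the same. And for the last level, in electronic energy in the gas phase, the change from B3LYP-D3(BJ)/def2-SVP to ωB97X-D/6-311+G(d,p)//B3LYP-D3(BJ)/def2-SVP raises the barrier, counted from the separated molecules, by 2.5 kcal/mol.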